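`C=C[C:7]#[N+:4][O-:1].COC[C:6]#[CH:2]>>C=C[c:7]1[n:4][o:1][c:6](COC)[cH:2]1`

`C=C[C:7]#[N+:4][O-:1].CO[C:6]#[CH:2]>>C=C[c:7]1[n:4][o:1][c:6](OC)[cH:2]1`

The two reactions shown share their class: either one, taken from left to right as drawn, is a 1,3-dipolar cycloaddition of a nitrile oxide to an alkyne.

In the methoxymethyl member and in the methoxy member alike, the left-hand side holds one and the same nitrile oxide, with a vinyl group on C7, a triple bond from C7 to N4, a positive formal charge on N4 and a negative one on O1. Beside it stands a terminal alkyne whose triple bond links C6 to C2, with hydrogen on C2. The right-hand side of each reaction is one molecule, with a ring of five atoms running O1, N4, C7, C2, C6 and back to O1. Two new bonds close this ring: C7-C2 forms and O1-C6 forms. The formal charges on N4 and O1 are gone, as are both triple bonds; C7 and N4 are bonded within the ring, and so are C2 and C6. The one group that is changed stands on C6, an atom whose bonds change. In the methoxymethyl member, a methylene carbon links C6 to the ether oxygen, on the alkyne on the left-hand side and on the ring on the right-hand side, where C6 is the neighbour of O1 and C2. In the methoxy member, the ether oxygen itself is bonded to C6 on both sides, and its methyl group stands one atom beyond.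

A difference of 1.0 kcal/mol or less is too close to call; above that, the lower reaction energy is the more negative or less positive one; reactants and products keep the structures optimised at B3LYP-D3(BJ)/def2-SVP, at whichever level their energy is computed; either member's reaction energy is a difference between the separate, relaxed molecules of the two sides: right-hand side less left-hand side; only the level changes; the reaction energies stay electronic and in the gas phase.

Taken at B3LYP-D3(BJ)/def2-SVP, the reaction energy is -82.6 kcal/mol in the methoxymethyl member's case and -90.2 kcal/mol in the methoxy member's; the difference comes to 7.6 kcal/mol, and the lower value belongs to the methoxy member.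

At B3LYP-D3(BJ)/def2-TZVP, -76.7 kcal/mol is computed as the reaction energy of the methoxymethyl member, -84.9 kcal/mol as that of the methoxy member; the two differ by 8.2 kcal/mol, with the methoxy member the lower.

Subtracting the methoxymethyl member's reaction energy from the methoxy member's gives the energy of a formal exchange: the methoxy member's reaction forwards, the methoxymethyl member's backwards.

The shifts from B3LYP-D3(BJ)/def2-SVP to B3LYP-D3(BJ)/def2-TZVP are +5.9 kcal/mol (the methoxymethyl member) and +5.3 kcal/mol (the methoxy member): the difference goes from -7.6 kcal/mol to -8.2 kcal/mol, a change of 0.6 kcal/mol.

In this class, where 245 pairs of 172 reactions are counted, the median sizes are 6.1 kcal/mol for the shift of a reaction energy and 0.4 kcal/mol for the change of a difference; in eight pairs out of ten the change stays at 0.9 kcal/mol or less; ranking is possible at B3LYP-D3(BJ)/def2-SVP for 156 pairs: at B3LYP-D3(BJ)/def2-TZVP the ranking comes out the same in 144, opposite in none, too close to call in 12; the pairs counted for the class include this pair.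

For a pair of the class that was not counted, estimate the difference at B3LYP-D3(BJ)/def2-TZVP by the one at B3LYP-D3(BJ)/def2-SVP; eight times out of ten the two lie within 0.9 kcal/mol; of the 156 ranked pairs the ranking survives in 144; for a single reaction energy the median shift is 6.1 kcal/mol: at least twice a difference's 0.4 kcal/mol; whether either level is right in itself, these counts do not say.

This pair's own difference changes by 0.6 kcal/mol between the two settings, within the rule's 0.9 kcal/mol; the methoxy member stays the lower member, at B3LYP-D3(BJ)/def2-SVP and at B3LYP-D3(BJ)/def2-TZVP.

How often such an estimate holds was counted on some computed cases of the class; for further cases it may hold less often.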